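Which groups sit on or next to the reacting atoms can be read off the drawing. The bromo member runs as `Br[C:6]([CH:7]=[CH2:9])=[CH2:4].FC(F)[CH:2]=[O:8]>>FC(F)[C@@H:2]1[CH2:9][CH:7]=[C:6](Br)[CH2:4][O:8]1`, and the phenylsulfonyl member starts from the diene `[CH2:9]=[CH:7][C:6](=[CH2:4])S(=O)(=O)c1ccccc1` with the same aldehyde, `[O:8]=[CH:2]C(F)F`. Each diene carries its varied group on C6: a bromine in the one, a sulfur bearing a phenyl ring in the other. C6 stands in neither forming bond, but it sits next to C4, which takes up the new bond to O8. The difluoromethyl group sits on C2, the carbonyl carbon.

Which bonds change? In the drawing, C9-C2 and C4-O8 form. C7-C6 rises to a double bond, and C6-C4, C9-C7 and C2-O8 each drop to a single bond. The atoms C2, C9, C7, C6, C4 and O8 close a ring of six atoms.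

What should the one change do? The forecaster reasoned that the two fluorines would make the aldehyde strongly electron poor. It argued that the reaction would then work best with a diene able to push electron density towards the carbonyl carbon. The forecaster thought bromine would leave the diene reasonably nucleophilic, because its lone pairs would give back some density. The forecaster expected the phenylsulfonyl group to drain density from C4 and from the whole pi system. It reasoned that both molecules would then be electron poor and that the orbital match would be worse. The forecaster also argued that C4 would become an electrophilic centre, and mistakenly inferred that the bond to O8 would form more reluctantly, though O8 is the nucleophilic end of the carbonyl and so suits an electrophilic partner. The forecaster expected the bromo member to have the lower barrier, and it guessed a definite size for the gap.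

The setting, unless another is named: electronic energy, ωB97M-V/def2-TZVP//B3LYP-D3(BJ)/def2-SVP, the gas phase, with a barrier measured from the separated molecules. The blind forecast that the bromo member would have the lower barrier does not hold: the barrier in electronic energy above the separated molecules at ωB97M-V/def2-TZVP//B3LYP-D3(BJ)/def2-SVP in the gas phase for the bromo member, 21.3 kcal/mol, is higher than that for the phenylsulfonyl member, 16.3 kcal/mol. The barrier in electronic energy above the separated molecules at ωB97M-V/def2-TZVP//B3LYP-D3(BJ)/def2-SVP in the gas phase of the phenylsulfonyl member lies 5.0 kcal/mol below that of the bromo member. For the size of the gap, the blind forecast of 3.0 kcal/mol for the gap by which the bromo member would lie below the other, both barriers taken in electronic energy above the separated molecules at ωB97M-V/def2-TZVP//B3LYP-D3(BJ)/def2-SVP in the gas phase, came out 8.0 kcal/mol too large.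

What do the two transition states look like? In each member the path is exo, and the reacting atoms form a ring of six atoms. How long is C4-O8, the bond beside the changed group, and how far has it come? And C9-C2, at the other end of the diene? By bond order is meant the Wiberg bond order in the IAO basis, at B3LYP-D3(BJ)/def2-SVP. The two members are about the same in the C9-C2 distance, the C4-O8 distance, the mean share of their change in bond order that the two forming bonds have made and the synchronicity, all at the transition state. The transition state is early in both members.

Where does the step end? The phenylsulfonyl member closes to `O=S(=O)([C:6]1=[CH:7][CH2:9][C@@H:2](C(F)F)[O:8][CH2:4]1)c1ccccc1`, with its group on C6 at the ring's double bond. The reaction energy in electronic energy between the separate, relaxed molecules of the two sides at ωB97M-V/def2-TZVP//B3LYP-D3(BJ)/def2-SVP in the gas phase for the phenylsulfonyl member, -36.2 kcal/mol, is lower than that for the bromo member, -34.6 kcal/mol.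

A last pair of barriers comes from the method used for the geometries. The barrier in electronic energy above the separated molecules at B3LYP-D3(BJ)/def2-SVP in the gas phase for the phenylsulfonyl member, 9.4 kcal/mol, is lower than that for the bromo member, 14.4 kcal/mol.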